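Which bonds change in this step, and how high is its barrier?

Start with what sits on the reacting atoms in the drawing: `COc1ccc([S@@:9](=O)[O:7][CH2:1][C:5]#[C:3]C)cc1>>COc1ccc([S:9](=O)([C:3](C)=[C:5]=[CH2:1])=[O:7])cc1`. The step drawn here, read from left to right, is a [2,3] rearrangement of a propargyl sulfinate to an allenyl sulfone.

In the reactant, S9 carries three partners: a para-methoxyphenyl group, an unlabelled oxygen joined by a double bond, and O7, joined by a single bond. S9 is also drawn as a stereocentre. O7 links sulfur to C1, a methylene carbon. C1 is joined to C5, and C5 is triply bonded to C3, which bears a methyl group. S9 and C3 have no bond between them in this structure.

Now look at the product. S9 bears two doubly bonded oxygens, one of them O7, and it has no stereo mark. C3 bears sulfur and the methyl group, and C3, C5 and C1 make up the allene, with C1 as its methylene end.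

Between these two structures, one new bond, C3-S9, forms, and one bond, C1-O7, breaks. O7 leaves C1 and keeps its bond to S9, and O7-S9 rises to a double bond. C5-C1 rises to a double bond, and C3-C5 drops from a triple to a double bond. At the saddle point, the reacting atoms S9, O7, C1, C5 and C3 form a ring of five atoms.

The level is B3LYP-D3(BJ)/def2-SVP throughout, and the kind of energy is electronic; nothing was optimised in a solvent model: the gas-phase geometries are kept, and the energy in such a model is computed on them as they are; a barrier is counted from the reactant at its lowest located minimum. From the gas phase to a conductor-like polarizable continuum model of acetonitrile this step's barrier goes from 32.8 kcal/mol to 31.5 kcal/mol, a shift of -1.3 kcal/mol with the change of medium. Taking the 85 counted steps of the class together, the median of the shifts is -1.9 kcal/mol, and -3.0 kcal/mol to -1.3 kcal/mol is the span of eight in ten; this step is not one of the counted; it lies at the upper edge of that span. Should a further step of the class come up, its barrier in the gas phase less 1.9 kcal/mol stands for the one in the conductor-like model of acetonitrile; the margin that goes with the estimate is 1.1 kcal/mol, the span's greatest distance from the median; no error of a continuum model is in that margin, only the spread of the shift; with 1.1 kcal/mol of margin on 1.9 kcal/mol, eight cases of ten share the sign of the shift, while its size runs from -3.0 kcal/mol to -1.3 kcal/mol: which way is settled, how far is not. Worked through for this step, 32.8 kcal/mol less 1.9 kcal/mol equals 30.9 kcal/mol, while the conductor-like model of acetonitrile gives 31.5 kcal/mol, and that leaves 0.6 kcal/mol, inside the margin; with nothing taken off the gap would be 1.3 kcal/mol. A basis as small as def2-SVP describes oxidised sulfur poorly. With the geometries unchanged, a better level, ωB97M-V/def2-TZVP, gives this step a gas-phase barrier of 27.6 kcal/mol.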